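Notes to self on the shift in `[H]/N=[C:7](C)\[N+:6](=[CH:1]\C)[CH-:8]C>>[H]/N=[C:7](/C)[CH:8](C)/[N:6]=[CH:1]\C`. Start with what sits where. N6 is the cationic centre and carries three carbon neighbours: C1, drawn with a double bond to N6 and bearing a hydrogen and a methyl group; C8, the carbanion carbon, also bearing a hydrogen and a methyl group; and C7, the carbon of an imine unit that has its own methyl group and an imine nitrogen with a hydrogen on it. So the reactant `[H]/N=[C:7](C)\[N+:6](=[CH:1]\C)[CH-:8]C` has plus and minus charges on neighbouring atoms, N6 and C8, and the migrating group is the whole imine unit hanging on C7.

In the product `[H]/N=[C:7](/C)[CH:8](C)/[N:6]=[CH:1]\C` no formal charges remain. C7 has left N6 and now sits on C8. In bond terms: C8-C7 forms and C7-N6 breaks, all in the same step. C8 stays attached to N6 throughout, and C1 keeps its drawn double bond to N6. At the saddle point C7, N6 and C8 make up a three-membered ring of reacting atoms, while C1 stands outside that ring.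

The saddle point and the minima on both sides were optimised at B3LYP-D3(BJ)/def2-SVP; the other levels are single points on those geometries. Questions to carry along: how high is the barrier at the geometry's own level? What does each other level give for it? What does the dispersion term do? How far apart in energy are the two ends of the path?

Convention for these notes: what follows is electronic energy at B3LYP-D3(BJ)/def2-SVP in the gas phase wherever nothing else is named, with each barrier counted from the minimum at the reactant end of the path.

Barriers, one level after another: the barrier in electronic energy above the minimum at the reactant end of the path in the gas phase, always with the saddle point and the minima on both sides as optimised at B3LYP-D3(BJ)/def2-SVP, comes to 24.9 kcal/mol at B3LYP-D3(BJ)/def2-SVP, 24.5 kcal/mol at B3LYP/def2-SVP, 23.2 kcal/mol at M06-2X/def2-TZVP and 24.0 kcal/mol at ωB97M-V/def2-TZVP.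

Now the reaction energies. For the geometry's own level the calculation finds a reaction energy of -32.4 kcal/mol in electronic energy between the minima at the two ends of the path at B3LYP-D3(BJ)/def2-SVP in the gas phase. With the dispersion term left out there is a reaction energy of -31.2 kcal/mol in electronic energy between the minima at the two ends of the path at B3LYP/def2-SVP//B3LYP-D3(BJ)/def2-SVP in the gas phase. The next level in the list has a reaction energy of -36.3 kcal/mol in electronic energy between the minima at the two ends of the path at M06-2X/def2-TZVP//B3LYP-D3(BJ)/def2-SVP in the gas phase. For the final one the computed value is a reaction energy of -38.8 kcal/mol in electronic energy between the minima at the two ends of the path at ωB97M-V/def2-TZVP//B3LYP-D3(BJ)/def2-SVP in the gas phase.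

Then the shifts of the barrier against the geometry's own level, same order. On the dispersion term: at B3LYP-D3(BJ)/def2-SVP, in electronic energy, the D3(BJ) dispersion term moves the barrier, counted from the minimum at the reactant end of the path, by 0.3 kcal/mol, which counts as about the same. Next, going from B3LYP-D3(BJ)/def2-SVP to M06-2X/def2-TZVP//B3LYP-D3(BJ)/def2-SVP, in electronic energy in the gas phase, lowers the barrier, counted from the minimum at the reactant end of the path, by 1.7 kcal/mol. Finally, going from B3LYP-D3(BJ)/def2-SVP to ωB97M-V/def2-TZVP//B3LYP-D3(BJ)/def2-SVP, in electronic energy in the gas phase, moves the barrier, counted from the minimum at the reactant end of the path, by 0.8 kcal/mol, which counts as about the same.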